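Start with the groups on and next to the reacting atoms, which can be read straight off the drawing: `COC(=O)[C:2](C#N)=[N+:7]=[N-:8].C[CH:5]=[CH2:1]>>COC(=O)[C@@:2]1(C#N)[N:7]=[N:8][CH2:1][C@@H:5]1C`. As drawn, from left to right, this step is a 1,3-dipolar cycloaddition of a diazo compound to an alkene. The left-hand molecule is the diazo compound, whose C2 carries a methyl ester group and a cyano group and no hydrogen. C2 is joined to the chain N7 and N8, with a formal plus charge on N7 and a formal minus charge on N8. The other molecule is propene. Its double bond joins C5, which carries a methyl group and one hydrogen, to C1, a methylene end with no other group. The product is one neutral molecule, a ring of five atoms running C2, N7, N8, C1, C5 and back to C2. Two bonds are new on the product side: C2-C5 forms between the diazo carbon and the methyl-bearing alkene carbon, and N8-C1 forms between the end nitrogen and the methylene end. C5-C1 drops to a single bond, and C2-N7 drops to a single bond. The formal charges of the diazo unit are gone. C2 and C5 are both drawn as stereocentres, each with a set configuration. Each reaction energy is taken between the separate, relaxed molecules of the two sides; the geometries come from B3LYP-D3(BJ)/def2-SVP and stay the same at both levels; the energies are electronic, in the gas phase. This step's reaction energy is -26.2 kcal/mol at M06-2X/def2-TZVP and -30.0 kcal/mol at ωB97M-V/def2-TZVP; the shift is -3.8 kcal/mol. For this class (719 counted steps), the median shift is -4.3 kcal/mol and eight of ten fall between -4.9 kcal/mol and -3.6 kcal/mol; this step is among those counted and lies inside that span. With a further step of this class in hand, the reaction energy at ωB97M-V/def2-TZVP is estimated as the one at M06-2X/def2-TZVP less 4.3 kcal/mol, allowing 0.7 kcal/mol, that span's farthest reach from its median; the margin tells how well the one level can stand in for the other in this class, not how accurate either is. On this step: -26.2 kcal/mol less 4.3 kcal/mol gives -30.5 kcal/mol; the value computed at ωB97M-V/def2-TZVP is -30.0 kcal/mol; the difference, 0.5 kcal/mol, is inside the margin.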